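Start with what hangs on the reacting atoms in `c1cc([C:3]([CH:8]=[C:2]=[O:10])=[O:6])ccn1.C1C[C:9](=[O:5])C1>>c1cc([C:3]2=[CH:8][C:2](=[O:10])[O:5][C:9]3(CCC3)[O:6]2)ccn1`. C3 is a ketone carbon: it carries O6 as its carbonyl oxygen, a pyridine ring joined at the carbon opposite the ring nitrogen, and C8 as its third neighbour. C8 carries one hydrogen and links C3 to C2. C2 stands between C8 and O10 with a double bond to each, and that is the ketene unit. The other partner is cyclobutanone, `[O:5]=[C:9]1CCC1`: C9 is its carbonyl carbon, flanked by two methylene groups of the four-membered ring, and O5 is its carbonyl oxygen.

Now look at how the pieces can join. The chain O6, C3, C8, C2 has two ends, and the carbonyl of cyclobutanone offers two atoms, C9 and O5, so a ring closes when each end finds a partner. The product as drawn is `O=C1C=C(c2ccncc2)OC2(CCC2)O1`. Its new ring has six members, two of them oxygens, and it shares one carbon with the cyclobutane ring.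

In that product O6-C9 forms and C2-O5 forms. C3-C8 rises to a double bond. O6-C3 drops to a single bond, C8-C2 drops to a single bond, and C9-O5 drops to a single bond. C9 ends up as a ketal carbon with O5 and O6 on it. C2 ends up as an ester carbonyl carbon, with O10 still its carbonyl oxygen. C3 keeps the pyridine ring. What does it cost to get there from the two partners?

No structure was relaxed in a solvent: each number there rests on single points at the gas-phase geometries and is set against the gas phase; energies are electronic, at B3LYP-D3(BJ)/def2-SVP, the barrier counted from the complex of the two partners; 0.5 kcal/mol or less counts as about the same. For this step the calculation finds a barrier of 6.0 kcal/mol in the gas phase. In acetonitrile the conductor-like model raises the barrier by 1.0 kcal/mol and SMD raises it by 0.5 kcal/mol: the second counts as about the same as in the gas phase. In toluene the conductor-like model raises the barrier by 0.6 kcal/mol and SMD raises it by 0.1 kcal/mol: the second counts as about the same as in the gas phase. Between the two solvents in the conductor-like model the barrier differs by 0.4 kcal/mol, which counts as about the same. By charge is meant the IAO charge. The labelled atoms are the ketene atoms C2, C8 and O10, the ketone pair C3 and O6 next to them, and the cyclobutanone pair C9 and O5; at them O6-C9 and C2-O5 form, C3-C8 rises to a double bond, and O6-C3, C8-C2 and C9-O5 each drop to a single bond. At the transition state the labelled atoms bear about as much charge, signs aside, as at the reactant end of the path. Of every 100 steps computed alike whose labelled atoms bear about as much charge, signs aside, at the transition state, acetonitrile in the conductor-like model lowers the barrier in 47, leaves it about the same in 35 and raises it in 18: this step is one of the 18 with the higher barrier; in SMD acetonitrile leaves this step's barrier about the same.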